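`C[Si](C)(C)O[CH2:5]/[CH:4]=[CH:3]\[CH:8]=[CH2:9]`

What barrier does this step have, and what do I allow for on the next step of its kind?

Let us start with what the drawing shows: a trimethylsilyl group on an oxygen, that oxygen on C5, and a methylene end at C9, in the reaction `C[Si](C)(C)O[CH2:5]/[CH:4]=[CH:3]\[CH:8]=[CH2:9]>>C[Si](C)(C)O/[CH:5]=[CH:4]\[CH:3]=[CH:8]/[CH3:9]`. The step drawn here, read from left to right, is a [1,5]-sigmatropic hydrogen shift.

The reactant is a silyl ether built on an open chain of five carbons, running C5, C4, C3, C8, C9. C5 is the saturated carbon of the chain: it bears the silyloxy oxygen, the hydrogen H5 and one further hydrogen, and it is bonded to C4. C4 and C3 each bear one hydrogen and share a double bond, drawn cis, with C5 and C8 on the same side of it. C8 bears one hydrogen and shares another double bond with C9, which bears two hydrogens and stands at the other end of the chain. The silicon carries three methyl groups, and no bond to oxygen or silicon changes.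

One bond to hydrogen breaks and one forms: H5-C5 breaks, and H5-C9 forms. The four carbon-carbon bonds of the chain change as well: C5-C4 rises to a double bond, C4-C3 drops to a single bond, C3-C8 rises to a double bond, and C8-C9 drops to a single bond. In the product the silyloxy group stands on C5, now a double-bonded carbon with one hydrogen, and C9 is a methyl end bearing the former H5. Both double bonds of the product are drawn cis.

On geometries from B3LYP-D3(BJ)/def2-SVP throughout: electronic energies in the gas phase, with barriers from the reactant at its lowest located minimum. The barrier of this step: 31.5 kcal/mol at B3LYP-D3(BJ)/def2-SVP; 34.9 kcal/mol at B3LYP-D3(BJ)/def2-TZVP; the move, +3.4 kcal/mol. Of its class 502 steps are computed alike: for them that move has a median of +1.4 kcal/mol, and eight of ten lie between +0.7 kcal/mol and +1.9 kcal/mol: this step lies over the upper end of that span. What to allow for on a next step of this class computed alike: 0.7 kcal/mol around the barrier at B3LYP-D3(BJ)/def2-SVP with the class's median added, as in eight of ten or more of these steps. This step's own sum, 32.9 kcal/mol, misses its barrier at B3LYP-D3(BJ)/def2-TZVP by 2.0 kcal/mol: more than the allowance.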